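`COC[C:5](CC(C)C)=[O+:3][BH3-:9]`

C5 is the carbon to watch: it carries a methoxymethyl group and an isobutyl group, and it is double-bonded to O3. O3 in turn is bonded to boron B9, which holds three hydrogens, H9 among them, so O3 bears a formal positive charge and B9 a formal negative one. The step as drawn is `COC[C:5](CC(C)C)=[O+:3][BH3-:9]>>COC[C@H:5](CC(C)C)[O:3][BH2:9]`. As drawn, from left to right, this step is a hydride shift from boron to carbon in the Lewis adduct of a borane and a carbonyl compound. Reading across the arrow, H9-C5 forms, B9-H9 breaks and C5-O3 drops to a single bond. O3 stays on B9, the two formal charges are gone, and C5 is now a stereocentre with four different groups on it.

The forecaster reasoned that boron on O3 activated C5 strongly toward attack by hydride. It thought that this activation would keep the barrier low compared with hydride delivery with no borane on the oxygen. The forecaster argued that a charged adduct would give way to a neutral product with a strong covalent boron-oxygen bond. It expected that bond and the new carbon-hydrogen bond to outweigh the weaker boron-hydrogen bond and the carbon-oxygen pi bond. It concluded that the step should be strongly exothermic.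

Now for the figures. From here on, unless the sentence names something else, read every energy as electronic energy at ωB97M-V/def2-TZVP on geometries from B3LYP-D3(BJ)/def2-SVP in the gas phase and every barrier as measured from the reactant at its lowest located minimum. The calculation arrives at a 15.2 kcal/mol barrier at ωB97M-V/def2-TZVP//B3LYP-D3(BJ)/def2-SVP in the gas phase, in electronic energy, above the reactant at its lowest located minimum. On the height of this climb, the blind forecast of 12.0 kcal/mol for the barrier in electronic energy above the reactant at its lowest located minimum at ωB97M-V/def2-TZVP//B3LYP-D3(BJ)/def2-SVP in the gas phase lies 3.2 kcal/mol under the calculated value.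

A chemist reading that figure will want to know where the count starts. Another starting point is the minimum that the path itself reaches on the reactant side. From that start comes a 12.6 kcal/mol barrier at ωB97M-V/def2-TZVP//B3LYP-D3(BJ)/def2-SVP in the gas phase, in electronic energy, above the minimum at the reactant end of the path.

Next, hold the structures still and change the method. The method that built those structures gives a 17.5 kcal/mol barrier at B3LYP-D3(BJ)/def2-SVP in the gas phase, in electronic energy, above the reactant at its lowest located minimum. Two swaps of method on the same structures can be set against that value. For the first, in electronic energy in the gas phase, the change from B3LYP-D3(BJ)/def2-SVP to B3LYP/6-31G(d)//B3LYP-D3(BJ)/def2-SVP moves the barrier, counted from the reactant at its lowest located minimum, by 0.1 kcal/mol: the two values count as about the same. For the second, in electronic energy in the gas phase, the change from B3LYP-D3(BJ)/def2-SVP to M06-2X/def2-TZVP//B3LYP-D3(BJ)/def2-SVP lowers the barrier, counted from the reactant at its lowest located minimum, by 2.4 kcal/mol.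

That leaves the question of where the step leads. The calculation has a -32.7 kcal/mol reaction energy at ωB97M-V/def2-TZVP//B3LYP-D3(BJ)/def2-SVP in the gas phase, in electronic energy, between the minima at the two ends of the path. The geometry method gives a -32.8 kcal/mol reaction energy at B3LYP-D3(BJ)/def2-SVP in the gas phase, in electronic energy, between the minima at the two ends of the path. The step shows a -32.6 kcal/mol reaction energy at ωB97M-V/def2-TZVP//B3LYP-D3(BJ)/def2-SVP in the gas phase, in electronic energy, between the reactant and the product, each at its lowest located minimum. The blind forecast of -40.0 kcal/mol for the reaction energy in electronic energy between the reactant and the product, each at its lowest located minimum at ωB97M-V/def2-TZVP//B3LYP-D3(BJ)/def2-SVP in the gas phase lies 7.4 kcal/mol under the calculated value.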